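The bonds to break in `C[N:5](C)[C@@:4]1(CC=O)[N:3]=[N:9]1>>C[N:5](C)[C:4]CC=O.[N:3]#[N:9]` are C4-N3 and C4-N9, and no bond has to be made between atoms that start apart. The step drawn here, read from left to right, is a loss of dinitrogen from a diazirine to a carbene. The reactant is a three-membered ring of C4, N3 and N9, with N3 and N9 joined by a double bond. Outside the ring, C4 carries two groups: a dimethylamino group through N5, and a methylene carbon that leads on to an aldehyde group at the end of the chain. On the product side there are two separate molecules. One is dinitrogen, N3 and N9 alone, and N3-N9 rises to a triple bond. The other holds everything else: C4 is the carbene carbon, with two bonds to neighbours, one to N5 and one to the methylene carbon, and no hydrogen on it. By reaction energy is meant the difference between the separate, relaxed molecules of the two sides; only the level of the energy changes: the geometries are those of B3LYP-D3(BJ)/def2-SVP; all energies are electronic energies in the gas phase. For this step the calculation gives a reaction energy of -20.1 kcal/mol at B3LYP/def2-SVP and of -15.6 kcal/mol at B3LYP-D3(BJ)/def2-SVP, a shift of +4.5 kcal/mol. In this class, with 107 steps counted, the median shift is +3.3 kcal/mol and eight of ten fall between +2.5 kcal/mol and +4.5 kcal/mol; among those counted, this step lies at the upper end of that span. With a further step of this class in hand, its reaction energy at B3LYP/def2-SVP plus 3.3 kcal/mol stands for the one at B3LYP-D3(BJ)/def2-SVP, give or take 1.2 kcal/mol, that span's farthest reach from its median; that margin is on the change of level alone. This step by the rule: -20.1 kcal/mol plus 3.3 kcal/mol comes to -16.8 kcal/mol; at B3LYP-D3(BJ)/def2-SVP the calculation gives -15.6 kcal/mol; 1.2 kcal/mol apart, inside the margin. B3LYP-D3(BJ)/def2-SVP puts this step's reaction energy too high: on the same geometries ωB97M-V/def2-TZVP gives -21.9 kcal/mol.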